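`[CH:2]#[N+:7][S-:8].C/[N:9]=[CH:3]/CC(F)(F)F`

Start with what stays the same in both reactions. The partner `C/N=C/CC(F)(F)F` is identical throughout, and so is the chain of C2, N7 and S8 that meets it. Here is the hydrogen case as drawn, and I want you to read it atom by atom: `[CH:2]#[N+:7][S-:8].C/[N:9]=[CH:3]/CC(F)(F)F>>C[N:9]1[CH:2]=[N:7][S:8][C@H:3]1CC(F)(F)F`. What has to happen? C2-N9 forms, and S8-C3 forms. N9-C3 drops to a single bond in the same step, and C2-N7, drawn triple in the reactant, stands double in the product. The product `CN1C=NS[C@H]1CC(F)(F)F` has a five-membered ring.

So what changes between the two reactions? One group: the hydrogen on C2 is replaced by a methyl group, and the reactant becomes `C[C:2]#[N+:7][S-:8]`. Where does that group sit? Directly on C2, a reacting atom, one that gains a bond. That leaves two questions open for you. What happens to the barrier? And what happens at each of the two new bonds at the transition state?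

Take the barrier. One convention covers the energies: what follows is electronic energy at ωB97M-V/def2-TZVP on geometries from B3LYP-D3(BJ)/def2-SVP in the gas phase wherever nothing else is named, with each barrier counted from the separated molecules. In the calculation, from the hydrogen member to the methyl member the barrier in electronic energy above the separated molecules at ωB97M-V/def2-TZVP//B3LYP-D3(BJ)/def2-SVP in the gas phase goes down by 1.2 kcal/mol, from 4.1 kcal/mol to 2.9 kcal/mol. Beside that stands a second comparison of the pair: the barrier in electronic energy above the separated molecules at B3LYP-D3(BJ)/def2-SVP in the gas phase for the hydrogen member, -0.2 kcal/mol, is higher than that for the methyl member, -1.7 kcal/mol.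

Now to the two transition states, which you can judge for yourself. A word on the terms we need: the bond orders are of Wiberg's kind, in the IAO basis, at B3LYP-D3(BJ)/def2-SVP. Where do these structures stand on the path? The transition state is early in both members.

The group stands on C2. The next bond to ask about is C2-N9. How long is it, and how long is its partner bond? The computed geometries show C2-N9 at 2.05 Å and S8-C3 at 2.98 Å at the transition state of the hydrogen member, beside C2-N9 at 2.06 Å and S8-C3 at 2.85 Å at the transition state of the methyl member. What do you make of the bond at C2 and the progress of the two new bonds? The two members are about the same in the C2-N9 distance and the mean share of their change in bond order that the two forming bonds have made, all at the transition state.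

Turn to S8-C3 on its own. S8-C3 at the transition state of the methyl member, 2.85 Å, is shorter than that bond at the transition state of the hydrogen member, 2.98 Å. How evenly do the two new bonds change? The synchronicity at the transition state of the hydrogen member, 0.74, is smaller than that at the transition state of the methyl member, 0.84. And where does the step end? Taken from one side of the reaction to the other, the reaction energy in electronic energy between the separate, relaxed molecules of the two sides at ωB97M-V/def2-TZVP//B3LYP-D3(BJ)/def2-SVP in the gas phase for the hydrogen member, -49.0 kcal/mol, is lower than that for the methyl member, -45.9 kcal/mol.

And the S8-C3 distance at the transition state, how does it go with the barrier?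

In this pair the lower barrier in electronic energy above the separated molecules at ωB97M-V/def2-TZVP//B3LYP-D3(BJ)/def2-SVP in the gas phase goes with the shorter S8-C3 distance at the transition state.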